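Look at the reaction as drawn, `CS[C:4](=[S:2])[O:5][C@H:9](C(C)=O)[CH2:6]c1ccccc1>>CS[C:4]([SH:2])=[O:5].CC(=O)/[CH:9]=[CH:6]\c1ccccc1`, and start with what you can read straight off it. What sits on the reacting atoms? C4 is a thiocarbonyl carbon: it carries S2 by a double bond, O5 by a single bond, and a methylsulfanyl group. O5 is bonded to C9, a stereocentre that bears an acetyl group and one hydrogen atom. Next to C9 stands C6, a methylene carbon that bears a phenyl group, and H6 is one of its two hydrogen atoms. The reactant, `CS[C:4](=[S:2])[O:5][C@@H:9]([CH2:6]c1ccccc1)C(C)=O`, is therefore a xanthate ester with a ketone on the carbon attached to O5 and a benzyl group on that same carbon.

As drawn, from left to right, this step is a Chugaev elimination.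

What comes out, then? You get two molecules. One is `CS[C:4](=[O:5])[SH:2]`, where C4 carries the methylsulfanyl group, O5 as a carbonyl oxygen, and S2 as a sulfur bearing the former H6. The other is `CC(=O)/[CH:9]=[CH:6]\c1ccccc1`, an enone: the acetyl group stands on C9, the phenyl group stands on C6, and a double bond joins the two carbons.

Which bonds change? H6-C6 breaks, C9-O5 breaks, and H6-S2 forms. Three bonds change their order as well: C6-C9 rises to a double bond, O5-C4 rises to a double bond, and C4-S2 drops to a single bond.

Now count neighbours on the two sides, and you can check this for yourself. C6 has two hydrogen atoms in the reactant and one in the enone. C9 has one hydrogen atom on each side. S2 has one neighbour in the reactant, C4, and two in the product, C4 and the former H6. O5 has two neighbours in the reactant, C4 and C9, and one in the product, C4. The acetyl group stays on C9, the phenyl group stays on C6, and the methylsulfanyl group stays on C4.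

What shape do the reacting atoms take on the way? At the saddle point S2, C4, O5, C9, C6 and H6 form a ring of six atoms, and the carbonyl of the acetyl group is s-cis to the forming C6-C9 double bond.

Energies are electronic, at B3LYP-D3(BJ)/def2-SVP in the gas phase, counted from the minimum at the reactant end of the path; how far a bond has come means the share made of its change in Wiberg bond order between the path's two ends. The step has a barrier of 43.2 kcal/mol and a reaction energy of +7.7 kcal/mol. The saddle point has H6-S2 at 1.85 Å (bond order 0.28), H6-C6 at 1.22 Å (bond order 0.60) and C9-O5 at 2.06 Å (bond order 0.32). On the mean the three forming and breaking bonds have come 43% of their way at the saddle point; the 61 steps of its class computed alike show a median of 45%, eight of ten between 40% and 51%: this step lies inside that span. Halved at the median of their reaction energies, +3.3 kcal/mol, these steps show a median of 42% at the saddle points of the half with the lower reaction energies and of 48% in the other half: in this class the bonds have come less far at the saddle points of the steps with the lower reaction energies; this step is of the half with the higher reaction energies. Three classes computed alike, in the order of their median reaction energies, each with that median and with the median of how far the bonds have come at its saddle points: 123 steps of the kind a 1,3-dipolar cycloaddition of an azomethine ylide to an alkyne: -67.2 kcal/mol, 21%; 245 steps of the kind a [2+2] cycloaddition of two ketenes to a 4-alkylidene beta-lactone (the diketene type): -30.7 kcal/mol, 33%; this step's own class, 61 steps: +3.3 kcal/mol, 45%. A next step of this step's class has 6 points to allow for around the class's median: eight of ten or more of its steps keep within that; less far the lower that next step's reaction energy. On the same geometries the more reliable ωB97M-V/def2-TZVP gives this step a barrier of 51.0 kcal/mol and a reaction energy of +12.0 kcal/mol.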